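Question: for the loss of methane from `C[C@H]1O[C@H]1C#N`, how high is the barrier at the level of the geometries, and how does that number move when other levels are applied to the same stationary points?

Answer. Start from the structure with labels, `N#C[C@@H]1[O:3][C@@H:8]1[CH3:6]`. The reactant is a three-membered ring made of the oxygen O3, the carbon C8 and a further carbon that carries the cyano group. C8 holds two substituents outside the ring: the hydrogen H8 and the methyl carbon C6. The whole step is `N#C[C@@H]1[O:3][C@@H:8]1[CH3:6]>>N#C[C@@H]1[O+:3]=[C-:8]1.[CH4:6]`. Both substituents leave C8 and end up joined to each other. C8-H8 breaks, C6-C8 breaks, and C6-H8 forms, which gives methane, `[CH4:6]`. What remains is `N#C[C@H]1[C-:8]=[O+:3]1`, a ring that keeps the cyano group on its carbon and is drawn with a positive formal charge on O3 and a negative one on C8. In the drawing, C8-O3 rises to a double bond. The three atoms C6, C8 and H8 make up the ring of reacting atoms at the saddle point, a ring of three atoms.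

Two bonds at one carbon are given up and one new bond is made, and the drawn product carries separated formal charges. How high is the climb to such a saddle point, and where does the product side lie? An energy needs its convention: barriers are counted from the minimum at the reactant end of the path; unless something else is named they are given in electronic energy, in the gas phase, at B3LYP-D3(BJ)/def2-SVP. The saddle point and the minima on both sides were optimised at that level, and every other level is a single point on those structures. At the geometries' own level the calculation gives a 92.9 kcal/mol barrier in electronic energy above the minimum at the reactant end of the path at B3LYP-D3(BJ)/def2-SVP in the gas phase. For the two ends of the path it gives a reaction energy of 61.5 kcal/mol in electronic energy between the minima at the two ends of the path at B3LYP-D3(BJ)/def2-SVP in the gas phase.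

What happens when the same functional is taken without its dispersion term? The calculation gives a 93.5 kcal/mol barrier in electronic energy above the minimum at the reactant end of the path at B3LYP/def2-SVP//B3LYP-D3(BJ)/def2-SVP in the gas phase. For this change, going from B3LYP-D3(BJ)/def2-SVP to B3LYP/def2-SVP//B3LYP-D3(BJ)/def2-SVP, in electronic energy in the gas phase, moves the barrier, counted from the minimum at the reactant end of the path, by 0.6 kcal/mol, which counts as about the same. The reaction energy comes out as a reaction energy of 60.3 kcal/mol in electronic energy between the minima at the two ends of the path at B3LYP/def2-SVP//B3LYP-D3(BJ)/def2-SVP in the gas phase.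

Next come the two other functionals, each with the other basis set. The one gives a 97.7 kcal/mol barrier in electronic energy above the minimum at the reactant end of the path at M06-2X/def2-TZVP//B3LYP-D3(BJ)/def2-SVP in the gas phase. Here going from B3LYP-D3(BJ)/def2-SVP to M06-2X/def2-TZVP//B3LYP-D3(BJ)/def2-SVP, in electronic energy in the gas phase, raises the barrier, counted from the minimum at the reactant end of the path, by 4.8 kcal/mol. With it goes a reaction energy of 61.8 kcal/mol in electronic energy between the minima at the two ends of the path at M06-2X/def2-TZVP//B3LYP-D3(BJ)/def2-SVP in the gas phase.

The remaining functional gives a 97.1 kcal/mol barrier in electronic energy above the minimum at the reactant end of the path at ωB97M-V/def2-TZVP//B3LYP-D3(BJ)/def2-SVP in the gas phase. Beside it stands a reaction energy of 59.4 kcal/mol in electronic energy between the minima at the two ends of the path at ωB97M-V/def2-TZVP//B3LYP-D3(BJ)/def2-SVP in the gas phase. As for the shift, going from B3LYP-D3(BJ)/def2-SVP to ωB97M-V/def2-TZVP//B3LYP-D3(BJ)/def2-SVP, in electronic energy in the gas phase, raises the barrier, counted from the minimum at the reactant end of the path, by 4.2 kcal/mol.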